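Look at the two molecules before anything else. The diene `C/[CH:9]=[CH:5]/[CH:7]=[CH2:8]` carries a methyl group on C9, while its other end, C8, is a plain methylene. The partner `C=CC(=O)[CH:3]=[CH2:2]` has a carbonyl group next to C3, and beyond that carbonyl sits a second vinyl group that takes no part; C2 is a bare methylene end. The whole step reads `C/[CH:9]=[CH:5]/[CH:7]=[CH2:8].C=CC(=O)[CH:3]=[CH2:2]>>C=CC(=O)[C@H:3]1[C@H:9](C)[CH:5]=[CH:7][CH2:8][CH2:2]1`.

What has to happen? C8-C2 forms and C9-C3 forms, which closes a ring. C8-C7, C5-C9 and C2-C3 each drop to a single bond, and C7-C5 rises to a double bond. In the product `C=CC(=O)[C@@H]1CCC=C[C@H]1C` the methyl-bearing carbon and the carbon that holds the carbonyl group are neighbours. At the saddle point the reacting atoms form a ring of six atoms, and its shape is exo, with the carbonyl group s-cis to the reacting C2-C3 double bond.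

Now you ask: how high is the barrier? Before you take down any answer, ask a second thing: a barrier in which kind of energy? One saddle point can be quoted in several ways, and you need the convention in hand. In what I say next, energies are given in electronic energy at ωB97M-V/def2-TZVP//B3LYP-D3(BJ)/def2-SVP in the gas phase, unless something else is named, and a barrier is counted from the separated molecules.

Start with the bare value. For this saddle point the calculation finds a barrier in electronic energy above the separated molecules at ωB97M-V/def2-TZVP//B3LYP-D3(BJ)/def2-SVP in the gas phase that comes to 15.2 kcal/mol.

What does the zero-point energy do to it? The frequencies say that going from electronic energy to electronic energy with zero-point energy at B3LYP-D3(BJ)/def2-SVP in the gas phase raises the barrier, counted from the separated molecules, by 2.1 kcal/mol. The next kind along is the enthalpy, and there you get a barrier in enthalpy above the separated molecules at ωB97M-V/def2-TZVP//B3LYP-D3(BJ)/def2-SVP in the gas phase that comes to 16.4 kcal/mol.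

Then comes the free energy. In the computed thermal corrections, going from electronic energy to free energy (harmonic, 1 atm) at B3LYP-D3(BJ)/def2-SVP in the gas phase raises the barrier, counted from the separated molecules, by 14.8 kcal/mol. Written as a height, that kind of energy has a barrier in free energy (harmonic, 1 atm) above the separated molecules at ωB97M-V/def2-TZVP//B3LYP-D3(BJ)/def2-SVP in the gas phase that comes to 30.0 kcal/mol. The free energy of activation is the difference in free energy between the transition state and the chosen starting point, and it is the quantity that enters the rate expression.

What if the low modes are handled after Grimme? The same saddle point then has a barrier in free energy (low modes after Grimme, 1 atm) above the separated molecules at ωB97M-V/def2-TZVP//B3LYP-D3(BJ)/def2-SVP in the gas phase that comes to 30.5 kcal/mol.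

One choice remains, the standard state. With the low modes after Grimme the computed value is a barrier in free energy (low modes after Grimme, 1 M) above the separated molecules at ωB97M-V/def2-TZVP//B3LYP-D3(BJ)/def2-SVP in the gas phase that comes to 28.6 kcal/mol. With harmonic modes throughout, the calculation arrives at a barrier in free energy (harmonic, 1 M) above the separated molecules at ωB97M-V/def2-TZVP//B3LYP-D3(BJ)/def2-SVP in the gas phase that comes to 28.1 kcal/mol.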